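`C[N:2]1[CH:3]=[C:1](F)[C:4](=O)[C:5]1=[O:8]`

The ring of the reactant has five atoms: N2, C3, C1, C4 and C5. N2 carries a methyl group, C3 a hydrogen and C1 the fluorine, while C4 and C5 are neighbouring carbonyl carbons, with O8 on C5. C5 stands between N2 and C4, so the two bonds that break both end at this one carbon.

What becomes of these atoms? The step as drawn runs `C[N:2]1[CH:3]=[C:1](F)[C:4](=O)[C:5]1=[O:8]>>C/[N:2]=[CH:3]/[C:1](F)=[C:4]=O.[C-:5]#[O+:8]`.

As drawn, from left to right, this step is a loss of carbon monoxide from a pyrrole-2,3-dione to an imidoylketene.

N2-C5 and C5-C4 break, and C5 departs with O8 as carbon monoxide, in which C5-O8 rises to a triple bond. In the open chain that remains, N2-C3 rises to a double bond, C4-C1 rises to a double bond, and C1-C3 drops to a single bond.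

The saddle point of this step and the minima on both sides were optimised at B3LYP-D3(BJ)/def2-SVP, and every other level is a single point on those geometries. How high is the barrier at each level? What is the reaction energy at each? And how far do the numbers differ from those of the geometry's own level?

Take the barrier. Unless something else is named, barriers are counted from the reactant at its lowest located minimum and given in electronic energy, in the gas phase, at B3LYP-D3(BJ)/def2-SVP. For the loss of carbon monoxide from this ring, the calculation finds a barrier that comes to 46.7 kcal/mol in electronic energy above the reactant at its lowest located minimum at B3LYP-D3(BJ)/def2-SVP in the gas phase. With the dispersion term left out, the same geometries give a barrier that comes to 46.4 kcal/mol in electronic energy above the reactant at its lowest located minimum at B3LYP/def2-SVP//B3LYP-D3(BJ)/def2-SVP in the gas phase. With the basis set exchanged, the figure is a barrier that comes to 43.8 kcal/mol in electronic energy above the reactant at its lowest located minimum at B3LYP-D3(BJ)/6-31G(d)//B3LYP-D3(BJ)/def2-SVP in the gas phase. Next comes a barrier that comes to 50.2 kcal/mol in electronic energy above the reactant at its lowest located minimum at PBE0-D3(BJ)/def2-TZVP//B3LYP-D3(BJ)/def2-SVP in the gas phase. The last single point yields a barrier that comes to 44.4 kcal/mol in electronic energy above the reactant at its lowest located minimum at ωB97M-V/def2-TZVP//B3LYP-D3(BJ)/def2-SVP in the gas phase.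

Now the products. The imidoylketene and carbon monoxide, each relaxed on its own, stand against the ring with a reaction energy that comes to 45.0 kcal/mol in electronic energy between the separate, relaxed molecules of the two sides at B3LYP-D3(BJ)/def2-SVP in the gas phase. With the dispersion term left out, the same geometries give a reaction energy that comes to 40.9 kcal/mol in electronic energy between the separate, relaxed molecules of the two sides at B3LYP/def2-SVP//B3LYP-D3(BJ)/def2-SVP in the gas phase. The exchanged basis set brings a reaction energy that comes to 42.8 kcal/mol in electronic energy between the separate, relaxed molecules of the two sides at B3LYP-D3(BJ)/6-31G(d)//B3LYP-D3(BJ)/def2-SVP in the gas phase. Next comes a reaction energy that comes to 46.7 kcal/mol in electronic energy between the separate, relaxed molecules of the two sides at PBE0-D3(BJ)/def2-TZVP//B3LYP-D3(BJ)/def2-SVP in the gas phase. The last single point yields a reaction energy that comes to 35.3 kcal/mol in electronic energy between the separate, relaxed molecules of the two sides at ωB97M-V/def2-TZVP//B3LYP-D3(BJ)/def2-SVP in the gas phase.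

What separates each barrier from that of the geometry's own level? The dispersion term comes first. At B3LYP-D3(BJ)/def2-SVP, in electronic energy, the D3(BJ) dispersion term moves the barrier, counted from the reactant at its lowest located minimum, by 0.3 kcal/mol: the two values count as about the same.

Then the exchanged basis set. From B3LYP-D3(BJ)/def2-SVP to B3LYP-D3(BJ)/6-31G(d)//B3LYP-D3(BJ)/def2-SVP the barrier, counted from the reactant at its lowest located minimum, falls by 2.9 kcal/mol; both barriers are in electronic energy in the gas phase.

And the next single point? From B3LYP-D3(BJ)/def2-SVP to PBE0-D3(BJ)/def2-TZVP//B3LYP-D3(BJ)/def2-SVP the barrier, counted from the reactant at its lowest located minimum, rises by 3.5 kcal/mol; both barriers are in electronic energy in the gas phase.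

One level remains. From B3LYP-D3(BJ)/def2-SVP to ωB97M-V/def2-TZVP//B3LYP-D3(BJ)/def2-SVP the barrier, counted from the reactant at its lowest located minimum, falls by 2.3 kcal/mol; both barriers are in electronic energy in the gas phase.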